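Let us put the step on the board and read it slowly: `COCc1cc[c:8]([O:6]/[C:9](C(F)(F)F)=[N:4]/C)cc1>>COCc1cc[c:8]([N:4](C)[C:9](C(F)(F)F)=[O:6])cc1`. On the left, C8 is a carbon of the benzene ring, and the methoxymethyl group stands opposite it on that ring. C8 carries O6, and O6 is joined to C9. C9 bears the trifluoromethyl group and is drawn double to N4, and N4 carries a methyl group. On the right, C8-N4 forms and C8-O6 breaks, so the aryl group has moved from oxygen to nitrogen. In the same step O6-C9 rises to a double bond and C9-N4 drops to a single bond.

As drawn, from left to right, this step is a Chapman rearrangement.

We have one set of structures to work with. The saddle point and the minima on both sides were optimised at B3LYP-D3(BJ)/def2-SVP, and every other level here is a single point on those geometries. How high is the barrier at the geometry's own level? What does each other level give for the same saddle point? And how far does each number stand from the geometry's own?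

We fix the convention now: barriers are counted from the reactant at its lowest located minimum; unless something else is named they are given in electronic energy, in the gas phase, at B3LYP-D3(BJ)/def2-SVP. For the geometry's own level, the calculation gives a 43.8 kcal/mol barrier in electronic energy above the reactant at its lowest located minimum at B3LYP-D3(BJ)/def2-SVP in the gas phase. We take the single points name by name. The first of them gives a 44.4 kcal/mol barrier in electronic energy above the reactant at its lowest located minimum at B3LYP/def2-SVP//B3LYP-D3(BJ)/def2-SVP in the gas phase. Next on the board we write a 45.8 kcal/mol barrier in electronic energy above the reactant at its lowest located minimum at ωB97X-D/def2-SVP//B3LYP-D3(BJ)/def2-SVP in the gas phase. The same name on its other basis set gives a 43.8 kcal/mol barrier in electronic energy above the reactant at its lowest located minimum at ωB97X-D/6-311+G(d,p)//B3LYP-D3(BJ)/def2-SVP in the gas phase. Then comes a 49.1 kcal/mol barrier in electronic energy above the reactant at its lowest located minimum at M06-2X/6-31G(d)//B3LYP-D3(BJ)/def2-SVP in the gas phase. The last single point gives a 42.1 kcal/mol barrier in electronic energy above the reactant at its lowest located minimum at PBE0-D3(BJ)/def2-TZVP//B3LYP-D3(BJ)/def2-SVP in the gas phase.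

Now the two ends of the step, in the same order. We start from a reaction energy of -21.8 kcal/mol in electronic energy between the separate, relaxed molecules of the two sides at B3LYP-D3(BJ)/def2-SVP in the gas phase. Beside it we write a reaction energy of -19.4 kcal/mol in electronic energy between the separate, relaxed molecules of the two sides at B3LYP/def2-SVP//B3LYP-D3(BJ)/def2-SVP in the gas phase. The next entry is a reaction energy of -23.6 kcal/mol in electronic energy between the separate, relaxed molecules of the two sides at ωB97X-D/def2-SVP//B3LYP-D3(BJ)/def2-SVP in the gas phase. Under that goes a reaction energy of -23.9 kcal/mol in electronic energy between the separate, relaxed molecules of the two sides at ωB97X-D/6-311+G(d,p)//B3LYP-D3(BJ)/def2-SVP in the gas phase. Then we have a reaction energy of -19.5 kcal/mol in electronic energy between the separate, relaxed molecules of the two sides at M06-2X/6-31G(d)//B3LYP-D3(BJ)/def2-SVP in the gas phase. The column closes with a reaction energy of -21.5 kcal/mol in electronic energy between the separate, relaxed molecules of the two sides at PBE0-D3(BJ)/def2-TZVP//B3LYP-D3(BJ)/def2-SVP in the gas phase.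

Back to the saddle point, and to the distance of each single point from the geometry's own level. We begin with the first name: set against B3LYP-D3(BJ)/def2-SVP, B3LYP/def2-SVP//B3LYP-D3(BJ)/def2-SVP moves the barrier, counted from the reactant at its lowest located minimum, by 0.6 kcal/mol, which counts as about the same, both in electronic energy in the gas phase. For the next one, set against B3LYP-D3(BJ)/def2-SVP, ωB97X-D/def2-SVP//B3LYP-D3(BJ)/def2-SVP raises the barrier, counted from the reactant at its lowest located minimum, by 2.0 kcal/mol, both in electronic energy in the gas phase. On the other basis set, set against B3LYP-D3(BJ)/def2-SVP, ωB97X-D/6-311+G(d,p)//B3LYP-D3(BJ)/def2-SVP moves the barrier, counted from the reactant at its lowest located minimum, by 0.0 kcal/mol, which counts as about the same, both in electronic energy in the gas phase. Moving along the board, set against B3LYP-D3(BJ)/def2-SVP, M06-2X/6-31G(d)//B3LYP-D3(BJ)/def2-SVP raises the barrier, counted from the reactant at its lowest located minimum, by 5.2 kcal/mol, both in electronic energy in the gas phase. And for the final entry, set against B3LYP-D3(BJ)/def2-SVP, PBE0-D3(BJ)/def2-TZVP//B3LYP-D3(BJ)/def2-SVP lowers the barrier, counted from the reactant at its lowest located minimum, by 1.8 kcal/mol, both in electronic energy in the gas phase.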